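The bonds that have to be made and broken are named by the atom labels of this reaction: `CC(=O)OC[n:1]1[n:9][n:4][c:6](-c2ccccc2)[n:3]1>>CC(=O)OC[N-:1][N+:3]#[C:6]c1ccccc1.[N:9]#[N:4]`. The step drawn here, read from left to right, is a loss of dinitrogen from a 2,5-disubstituted tetrazole to a nitrile imine.

Two bonds have to break, C6-N4 and N1-N9, and the drawing shows no bond forming between atoms that were unconnected in the reactant. The reactant is built on a five-membered ring of four nitrogen atoms and one carbon atom. Read around the ring, the atoms run N1, N9, N4, C6, N3 and back to N1, so the two bonds that break are the ones that tie the pair N9 and N4 to the rest of the ring. Neither N9 nor N4 bears a substituent, and neither does N3, which stands between C6 and N1. The ring carries its two substituents on C6 and N1. C6 bears a phenyl group, joined through one of its ring carbons. N1 bears an acetoxymethyl group: a methylene carbon sits on N1, and the same methylene carbon carries the oxygen of an acetate ester. The phenyl ring and the ester group are drawn unchanged on both sides of the reaction.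

The pair N9 and N4 leaves as dinitrogen, with N9-N4 drawn as a triple bond. The other product is an open chain in which C6-N3 is drawn as a triple bond, N3 bears a formal positive charge, and N1, bonded to N3 and to the methylene carbon, bears a formal negative charge.

Gas phase, electronic energies, barriers from the reactant at its lowest located minimum; the geometries come from B3LYP-D3(BJ)/def2-SVP. -4.0 kcal/mol: by so much this step's barrier moves from B3LYP-D3(BJ)/def2-SVP, 39.4 kcal/mol, to B3LYP-D3(BJ)/def2-TZVP, 35.4 kcal/mol. The 125 steps of its class computed alike show -3.5 kcal/mol in the median for that change, eight of ten between -3.8 kcal/mol and -3.2 kcal/mol: this step lies under the lower end of that span. In eight of ten or more of these steps the class's median, added to the barrier at B3LYP-D3(BJ)/def2-SVP, gave the barrier at B3LYP-D3(BJ)/def2-TZVP to within 0.3 kcal/mol: on a next step of the class computed alike allow for that much. Tried on this step: 35.9 kcal/mol expected, 35.4 kcal/mol found at B3LYP-D3(BJ)/def2-TZVP: off by 0.5 kcal/mol, outside the allowance.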